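`COC[C@@H]1C[C@:8]2(C)[N:6]=[N:3][C@H:7]1[N:4]=[N:9]2`

C8 carries a methyl group and C7 a hydrogen. The carbon next to C7 bears a methoxymethyl group, and the methylene group next to C8 is bonded to that carbon, so a two-carbon chain forms one bridge between C7 and C8. Two azo units form the other two bridges: N3 and N6 make up one of them, N4 and N9 the other. The step turns `COC[C@@H]1C[C@:8]2(C)[N:6]=[N:3][C@H:7]1[N:4]=[N:9]2` into `COC[C@H]1[CH:7]=[N:3][N:6]=[C:8](C)C1` and `[N:4]#[N:9]`. C8-N9 and N4-C7 break, and N4 and N9 leave the cage as dinitrogen. C8-N6 rises to a double bond, C7-N3 rises to a double bond, and N3-N6 drops to a single bond. The ring that remains has six members and keeps both the methyl group and the methoxymethyl group.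

From these structures one would expect a strongly exothermic fragmentation, with the triple bond of dinitrogen and the conjugation of the two new carbon-nitrogen double bonds as its driving force. The forecaster concluded that the transition state should therefore be early, with the leaving nitrogen unit close to the ring. C8 is a quaternary carbon and C7 a tertiary one. The forecaster argued that the methyl group should stabilize partial positive or radical character at C8, so that C8-N9 should change before N4-C7. Both bonds were expected to break in one continuous descent through a single transition state, with no intermediate on the way. The forecaster judged that this loss of dinitrogen should be facile, with a barrier below that of a simple azo extrusion.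

Following the path from the reactant end means watching the two breaking bonds and the energy. What follows is electronic energy at B3LYP-D3(BJ)/def2-SVP in the gas phase wherever nothing else is named, with each barrier counted from the minimum at the reactant end of the path. Bond orders are Wiberg bond orders in the IAO basis. The top of the climb is the first place to look, with the attention on the bonds that tie N4 and N9 to the ring carbons. 30% into the stretch of the path in which the bonds change, the electronic energy at B3LYP-D3(BJ)/def2-SVP in the gas phase stands at 9.5 kcal/mol above the minimum at the reactant end of the path; C8-N9 is 1.83 Å long (bond order 0.54), N4-C7 is 1.79 Å long (0.58). How far along the path does this saddle point stand? The transition state lies at 30% of the stretch of the path in which the bonds change. The climb to it comes to a 9.5 kcal/mol barrier in electronic energy above the minimum at the reactant end of the path at B3LYP-D3(BJ)/def2-SVP in the gas phase. Beside it stands a 12.4 kcal/mol barrier in electronic energy above the minimum at the reactant end of the path at ωB97M-V/def2-TZVP//B3LYP-D3(BJ)/def2-SVP in the gas phase. The blind forecast of 18.0 kcal/mol for the barrier in electronic energy above the minimum at the reactant end of the path at B3LYP-D3(BJ)/def2-SVP in the gas phase lies 8.5 kcal/mol over the calculated value. For the place of the saddle point on the path, the blind forecast that the transition state would be early does not hold: judged by how far the bond changes have come, the transition state is central.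

Do C8-N9 and N4-C7 change together or one after the other? At the transition state, C8-N9 and N4-C7 are about equally far along. C8-N9 reaches half of its change at 34% of the stretch of the path in which the bonds change, and N4-C7 reaches half of its change at 36% of that stretch. As to the sequence, the blind forecast that C8-N9 would change before N4-C7 along the path stays open: the calculation does not settle it.

Next comes the product end of the stretch, with the same two bonds in view. 96% into the stretch of the path in which the bonds change, the electronic energy at B3LYP-D3(BJ)/def2-SVP in the gas phase stands at 18.4 kcal/mol below the minimum at the reactant end of the path; C8-N9 is 2.45 Å long (bond order 0.05), N4-C7 is 2.43 Å long (0.06). On the shape of the profile, the blind forecast that the path would run in one stage holds: the path runs in one stage.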